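`CC(=O)/[CH:4]=[N+:8](/C)[O-:2].C/[CH:9]=[CH:6]\OC(F)(F)F`

Two bonds have to be made, C4-C6 and O2-C9, in `CC(=O)/[CH:4]=[N+:8](/C)[O-:2].C/[CH:9]=[CH:6]\OC(F)(F)F>>CC(=O)[C@H:4]1[N:8](C)[O:2][C@@H:9](C)[C@H:6]1OC(F)(F)F`. As drawn, from left to right, this step is a 1,3-dipolar cycloaddition of a nitrone to an alkene.

As someone who makes molecules, I read the drawing first. Take the first partner, `CC(=O)/[CH:4]=[N+:8](/C)[O-:2]`. C4 carries a carbonyl group and a hydrogen and is double-bonded to N8. N8 carries a methyl group and O2, with a positive formal charge on N8 and a negative one on O2. The second partner, `C/[CH:9]=[CH:6]\OC(F)(F)F`, has its double bond between C6 and C9. C9 carries a methyl group, and C6 carries the oxygen of the trifluoromethoxy group.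

On the right side, C4, N8, O2, C9 and C6 sit in one ring of five atoms, and the formal charges are gone. C4-N8 drops to a single bond, and C6-C9 drops to a single bond. N8 stands in the middle of the chain C4, N8, O2 and gains no new bond. C4 pairs with C6, and O2 pairs with C9. The carbon with the methyl group therefore ends up on oxygen, and the carbon with the trifluoromethoxy group ends up next to C4, which keeps its carbonyl group.

The form of the step followed here is exo, with the methyl group as the reference, and s-trans at the carbonyl group on C4. At the transition state the reacting atoms form a ring of five atoms.

To put numbers on this, here the level is B3LYP-D3(BJ)/def2-SVP in the gas phase, energies are told in electronic energy and a barrier is measured from the complex of the two partners, save where something else is named. For the bonds, the bond orders are of Wiberg's kind, in the IAO basis.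

Where does the transition state lie on the way from the left side to the right? The transition state lies at 50% of the stretch of the path in which the bonds change. The atoms to look at there are C4, C6, O2 and C9: at 50% of the stretch of the path in which the bonds change, the electronic energy at B3LYP-D3(BJ)/def2-SVP in the gas phase is 19.0 kcal/mol above the complex of the two partners, with C4-C6 at 2.21 Å (bond order 0.38), O2-C9 at 2.03 Å (0.39). The climb to this transition state comes out as a 19.0 kcal/mol barrier at B3LYP-D3(BJ)/def2-SVP in the gas phase, in electronic energy, above the complex of the two partners. Beside that figure stands a 21.5 kcal/mol barrier at ωB97M-V/def2-TZVP//B3LYP-D3(BJ)/def2-SVP in the gas phase, in electronic energy, above the complex of the two partners.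

And judged by the bond changes themselves, what kind of transition state is this? Judged by how far the bond changes have come at the transition state, 40% on average (under 40% early, over 60% late), the transition state is central; the per cent of the stretch says where it lies on the way, which is another measure. Which of the two new bonds, C4-C6 or O2-C9, has come further at the transition state? At the transition state, O2-C9 and C4-C6 are about equally far along. Do they change together along the path, or one after the other? Along the path O2-C9 and C4-C6 change together. And at what point is each of them half changed? C4-C6 is half changed at 57% of the stretch of the path in which the bonds change, and O2-C9 is half changed at 56% of that stretch. Along the path the bonds change in one stage.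

Then the atoms to look at are C4, C6, O2 and C9 once more: at 96% of the stretch of the path in which the bonds change, the electronic energy at B3LYP-D3(BJ)/def2-SVP in the gas phase is 9.3 kcal/mol below the complex of the two partners, with C4-C6 at 1.68 Å (bond order 0.88), O2-C9 at 1.55 Å (0.87). From the point at 96% of that stretch the energy has 9.1 kcal/mol yet to fall to the minimum at the product end of the path. The step has a -18.4 kcal/mol reaction energy at B3LYP-D3(BJ)/def2-SVP in the gas phase, in electronic energy, between the minima at the two ends of the path.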